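Here is today's problem: take the reaction `C[CH:9]=[CH2:8].CC(O)(O)[CH2:4][CH3:2]>>C[CH2:9][CH3:8].CC(O)(O)[CH:4]=[CH2:2]`, in which two hydrogen atoms change hands between two molecules. How high is the barrier, and which of the two new bonds, C8-H2 or C9-H4, is further along at the transition state? The energies are electronic energies at B3LYP-D3/TZVP in the gas phase, each side as the set optimised it, each molecule on its own: the energies and the saddle point come from the RGD1 data set, which assigned the saddle point to this reaction with a trained classifier and reports no path followed from it at a DFT level. Ours are the bond orders (Wiberg, IAO basis) and the IAO charges, at B3LYP-D3(BJ)/def2-SVP on the set's geometries.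

Now the solution, and you begin with the structures. One reactant is `[CH2:8]=[CH:9]C`, with a double bond between C9 and C8. The other is `[CH3:2][CH2:4]C(C)(O)O`, where C4 carries H4 and its neighbour C2 carries H2. In the products you find `C[CH2:9][CH3:8]` and `[CH2:2]=[CH:4]C(C)(O)O`. Which bonds change? C9-H4 forms and C8-H2 forms, while C4-H4 breaks and C2-H2 breaks. Between the two pictures C4-C2 rises to a double bond, and C9-C8 drops to a single bond.

What kind of transition state holds all this? Count the reacting atoms: C9, C8, H2, C2, C4 and H4 form a ring of six atoms. Where do the two hydrogens sit in that ring? The optimised saddle point shows lengths of 1.39 Å for C9-H4 and 1.36 Å for C8-H2 and 1.37 Å for C4-H4 and 1.38 Å for C2-H2 at the transition state.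

How far has each new bond come? In bond-order terms, C9-H4 has made 49% of its change in bond order, and C8-H2 has made 51% of its change in bond order. For the pair, at the transition state, C8-H2 and C9-H4 are about equally far along. And the two breaking bonds? Here at the transition state, C2-H2 and C4-H4 are about equally far along. Over the whole set, the four forming and breaking bonds have made 50% of their change in bond order on average at the transition state, and the saddle point is central.

How high is the climb? The calculation finds a barrier above the separate reactants that comes to 44.3 kcal/mol. What does the exchange of hydrogens yield in energy? You get a reaction energy that comes to -1.2 kcal/mol. For the back reaction there is a reverse barrier of 45.5 kcal/mol above the separate products.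

In short: a barrier of 44.3 kcal/mol above the separate reactants at B3LYP-D3/TZVP; C8-H2 and C9-H4 equally far along at the transition state.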